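Can you walk me through this step, from the drawn structures to its barrier: `CCOC(=O)/[C:8](C)=[S+:7]/[O-:5].FC(F)(F)[C:9]#[CH:4]>>CCOC(=O)[C@:8]1(C)[S:7][O:5][CH:4]=[C:9]1C(F)(F)F`?

Gladly, and we begin with the drawing. Here is who is who: partner A is `CCOC(=O)/[C:8](C)=[S+:7]/[O-:5]`, which bears O5, S7 and C8, and partner B is `[CH:4]#[C:9]C(F)(F)F`, which bears C4 and C9. C8 carries a methyl group and the ester group, and a double bond joins it to S7. S7 bears the formal positive charge, and O5, bonded to S7, bears the formal negative one. In partner B, the trifluoromethyl group stands on C9, C4 carries a hydrogen, and a triple bond joins these two carbons. The step drawn here, read from left to right, is a 1,3-dipolar cycloaddition of a sulfine (a thiocarbonyl oxide) to an alkyne. This sulfine has two forms, and this step starts from the one with the larger group on carbon across from the oxygen; its barrier and reaction energy count from that form alone.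

Now compare the two sides of the arrow. Two bonds form, C8-C9 and O5-C4, and a ring of five atoms closes: C8, S7, O5, C4 and C9. C8-S7 drops to a single bond, and C9-C4 drops to a double bond. C8 becomes a ring carbon that keeps its methyl group and its ester group. That leaves the open questions. How far apart are the atoms of each new bond at the saddle point? Has one new bond come further than the other there? Where does that point lie between reactant and product? Which partner gives electrons to the other? And how high is the barrier?

Take the distances: the optimised structure has C8-C9 at 2.35 Å and O5-C4 at 2.01 Å at the transition state. To measure how far each bond has changed, we need definitions: charges are IAO charges and bond orders are Wiberg bond orders in the IAO basis, at B3LYP-D3(BJ)/def2-SVP. In those terms, C8-C9 stands at 28% of its change in bond order at the transition state, and O5-C4 stands at 32% of its change in bond order. Set side by side, O5-C4 and C8-C9 are about equally far along at the transition state, with a synchronicity of 0.93 at the transition state. On average the two forming bonds stand at 30% of their change in bond order at the transition state, and this is an early transition state. The path has a single stage.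

Now the electrons. The frontier orbitals offer one view: the gap from the HOMO of partner A to the LUMO of partner B at B3LYP-D3(BJ)/def2-SVP, 6.8 eV, is larger than the gap from the HOMO of partner B to the LUMO of partner A at B3LYP-D3(BJ)/def2-SVP, 6.0 eV. The charges offer another: partner A has given up 0.04 e of charge at the transition state, and partner B has taken up 0.04 e of charge at the transition state.

What remains is the height of the climb and the end of the path. The level is ωB97M-V/def2-TZVP//B3LYP-D3(BJ)/def2-SVP in the gas phase, the energies are given in free energy (low modes after Grimme, 1 atm) and a barrier is counted from the complex of the two partners, unless something else is named. The calculation gives a 28.6 kcal/mol barrier in free energy (low modes after Grimme, 1 atm) above the complex of the two partners at ωB97M-V/def2-TZVP//B3LYP-D3(BJ)/def2-SVP in the gas phase. In the same calculation, the step ends with a -44.5 kcal/mol reaction energy in free energy (low modes after Grimme, 1 atm) between the minima at the two ends of the path at ωB97M-V/def2-TZVP//B3LYP-D3(BJ)/def2-SVP in the gas phase.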